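Which bonds have to be made and broken in `C[C:4]1(C)[CH:3]=[C:6](c2ccncc2)[CH:9]=[CH:7][S:2]1>>C[C:4](C)=[CH:3]/[C:6](c1ccncc1)=[CH:9]\[CH:7]=[S:2]`?

S2-C4 is the bond that has to be broken, and S2 and C4, neighbours in the ring, become the two termini of a chain.

As drawn, from left to right, this step is a six-electron ring opening of a 2H-thiopyran, in which the bond from sulfur to the saturated ring carbon breaks, to an open-chain thiocarbonyl compound with a cis middle double bond.

On the left stands a six-membered ring of five carbons and one sulfur, with two double bonds drawn in it. C4 is the saturated ring carbon, and it bears two methyl groups. In the ring, C3 is double-bonded to C6 and C7 to C9. C6 bears a pyridine ring, joined through the carbon opposite the pyridine nitrogen, and C3, C9 and C7 carry one hydrogen each. On the right stands the open chain, with the pyridine ring as the one ring left in the molecule. C3-C6 drops to a single bond, and C9-C7 drops to a single bond. C4-C3 rises to a double bond, C6-C9 rises to a double bond, and S2-C7 rises to a double bond. Each of these three double bonds lies on a link already drawn in the ring, and no new bond joins two atoms that were apart. S2 keeps C7 as its one neighbour, and it ends the chain as the sulfur of the thiocarbonyl group.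

Both reaction energies are taken between the reactant and the product, each at its lowest located minimum, the reactant side's energy being taken off the product side's; in this class one molecule becomes another; geometries, harmonic frequencies and energies are all computed at B3LYP-D3(BJ)/def2-SVP in the gas phase; free energies are for ideal gases at 298.15 K, each species at 1 atm. The electronic reaction energy of this step, 15.3 kcal/mol, becomes 12.5 kcal/mol in free energy: the correction amounts to -2.8 kcal/mol. Of this correction -0.3 kcal/mol is zero-point energy and thermal enthalpy and -2.5 kcal/mol the entropy term. Over 14,077 computed steps of every class in which one molecule becomes another (up to 26 non-hydrogen atoms), the middle one of the corrections is 0.0 kcal/mol; four in five stay between -1.7 kcal/mol and +2.8 kcal/mol; for any such step of a class not counted here the electronic reaction energy stands as the estimate; margin 2.8 kcal/mol. Among 290 counted steps of this class the median correction is -2.8 kcal/mol; -3.5 kcal/mol to -2.0 kcal/mol holds four in five; the step told here stands inside that range. With the class known, take 2.8 kcal/mol off a further step's electronic reaction energy to get the one in free energy, with a margin of 0.8 kcal/mol, as far as that range reaches from the median; the margins told here describe the correction's spread, not the reaction energy's accuracy. Worked on this step, the rule by the count of molecules keeps 15.3 kcal/mol; computed: 12.5 kcal/mol; 2.8 kcal/mol apart, inside the count's margin of 2.8 kcal/mol. The class's rule on this step: 15.3 kcal/mol less 2.8 kcal/mol gives 12.5 kcal/mol, which is the computed value to the tenth; here the class's rule comes nearer.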